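`C/[CH:1]=[N:2]\[CH:5](N)[CH:6]=O`

Three groups sit around the reacting atoms. C1 carries a methyl group and is drawn with a double bond to N2. N2 is joined by a single bond to C5, and C5 carries an amino group and a formyl group, whose carbon is C6. The reaction as drawn is `C/[CH:1]=[N:2]\[CH:5](N)[CH:6]=O>>C[CH:1](/[N:2]=[CH:5]\N)[CH:6]=O`.

Which bonds must change? C6-C1 forms and C5-C6 breaks. C1-N2 drops to a single bond and C5-N2 rises to a double bond. The formyl group thus moves from C5 to C1. The reacting atoms C1, N2, C5 and C6 form a ring of four atoms at the transition state.

How should such a step run? The forecaster expected one continuous motion through a single transition state, with no shelf or hidden intermediate. It reasoned that a bridged formyl group would have no stable resting point of its own. The forecaster reasoned that the amino group on C5 would push the C5-C6 cleavage into the lead. It expected C1 to be the less electrophilic terminus until N2 had taken up the double bond to C5 (a mistake, since in the reactant C1 is the electrophilic imine carbon and C5 is saturated), and it reasoned from that premise that the new bond to C1 would lag. The methyl group on C1 should slightly disfavor that new bond as well. The forecaster judged the product to be the more stable by a modest margin, and it concluded that the transition state should sit roughly midway. A bridged migration of this kind should be costly, but the forecaster argued that help from the amino group would lower the cost.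

Now for the path itself, from the reactant end. Barriers are counted from the minimum at the reactant end of the path; unless something else is named they are given in electronic energy, in the gas phase, at B3LYP-D3(BJ)/def2-SVP. Bond orders are Wiberg bond orders in the IAO basis and charges are IAO charges.

The two bonds to watch are C6-C1 and C5-C6. At 1% of the stretch of the path in which the bonds change the electronic energy at B3LYP-D3(BJ)/def2-SVP in the gas phase is 14.0 kcal/mol above the minimum at the reactant end of the path, with C6-C1 at 2.55 Å (bond order 0.06), C5-C6 at 1.59 Å (0.88). Next comes the same pair, C6-C1 and C5-C6: at 49% of that stretch the energy is 56.2 kcal/mol, with C6-C1 at 2.15 Å (bond order 0.34), C5-C6 at 2.06 Å (0.39). At 49% of that stretch the path is not yet at its end: the energy there lies 69.8 kcal/mol above the minimum at the product end of the path. The step has a reaction energy of -13.6 kcal/mol in electronic energy between the minima at the two ends of the path at B3LYP-D3(BJ)/def2-SVP in the gas phase.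

How high is the barrier? The calculation gives a barrier in electronic energy above the minimum at the reactant end of the path at B3LYP-D3(BJ)/def2-SVP in the gas phase that comes to 56.8 kcal/mol. Beside it stands a barrier in electronic energy above the minimum at the reactant end of the path at ωB97M-V/def2-TZVP//B3LYP-D3(BJ)/def2-SVP in the gas phase that comes to 62.2 kcal/mol. On the height of the climb, the blind forecast of 33.0 kcal/mol for the barrier in electronic energy above the minimum at the reactant end of the path at B3LYP-D3(BJ)/def2-SVP in the gas phase lies 23.8 kcal/mol under the calculated value.

Where does the transition state lie? The transition state comes at 53% of the stretch of the path in which the bonds change. The blind forecast that the transition state would be central holds: judged by how far the bond changes have come, the transition state is central.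

The sequence of the bond changes comes next. C5-C6 is half changed at 42% of the stretch of the path in which the bonds change, and C6-C1 is half changed at 60% of that stretch. The blind forecast that C5-C6 would change before C6-C1 along the path has the numbers leaning in its favor: they put C5-C6 ahead, though not by enough on every measure for a firm call.

How many stages does the path have? The forecast that the path would run in one stage holds: the path has a single stage.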